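Here is your molecule: `CS(=O)(=O)Cc1cccc(Nc2nc[c:1]([F:8])[c:2](-[c:10]3[cH:6]cc(F)c[c:9]3[O:4]C)[cH:7]2)c1`. Start at the far end, at the methyl group on the sulfonyl. The sulfur holds its oxygens and a methylene carbon, and that methylene sits on a benzene ring. Walk round this ring to the carbon meta to the methylene, where an amine nitrogen bridges over to a pyridine ring, joining it at the carbon beside the ring nitrogen. Step from there to C7, then on to C2, and stop. C2 holds a second benzene ring through C10, with a fluorine on the carbon opposite C10, and the bond C10-C2 is your moving part. The neural network potential OrbMol v2 gave both geometries and energies. What flanks that bond? Next to the axis, C9 bears a methoxy group, C6 bears a hydrogen, C1 bears a fluorine and C7 bears a hydrogen. No bond forms or breaks: this is the passage of two joined aromatic rings through one plane. Which edge goes past which? Going through the plane brings C9 past C7 and C6 past C1.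

Now you have three questions left: how far does the ring turn, what meets what on the way, and what does the passage cost? Take the turning first. The twist about C10-C2 is about 50° in the starting form, 0° at the top of the barrier and about 50° in the final form. The dihedral angle C9-C10-C2-C1 measures 180° at the top of the barrier. What meets what? At the top of the barrier, where C9 meets C7, O4···H7 is down to 1.99 Å. On the edge where C6 faces C1, the closest contact at the top of the barrier is H6···F8 at 1.95 Å. The potential was trained to match ωB97M-V in def2-TZVPD. Does the frame around the axis give at all? C10-C2 goes from 1.48 Å in the starting form to 1.50 Å at the top of the barrier and to 1.48 Å in the final form. At the top of the barrier the angle C10-C2-C1 comes to 124°; it is 122° in the starting form and 122° in the final form. And the cost? The measure is gas-phase electronic energy, from the starting minimum. The passage takes a climb of 6.0 kcal/mol to the saddle point. One initial conformer underlies the barrier. How do the two ends compare? The end minus the start is 0.1 kcal/mol, too little to call one the lower. The passage with C9 facing C1 was not computed.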